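`[CH:2]#[N+:3][S-:6].CO[C:8]1=[CH:7]CCC1=O`

The bonds to make are C2-C8 and S6-C7, the bonds to change are C2-N3 and C8-C7, and you read all four off this reaction: `[CH:2]#[N+:3][S-:6].CO[C:8]1=[CH:7]CCC1=O>>CO[C@:8]12C(=O)CC[C@H:7]1[S:6][N:3]=[CH:2]2`. As drawn, from left to right, this step is a 1,3-dipolar cycloaddition of a nitrile sulfide to an alkene.

What are the two molecules? One is `[CH:2]#[N+:3][S-:6]`, a chain of three heavy atoms: C2, N3 and S6. C2 carries one hydrogen and a triple bond to N3; N3 bears the formal positive charge and S6 the formal negative charge. C2 and S6 are the two ends of the chain, and those are the atoms you must watch. The other molecule is `CO[C:8]1=[CH:7]CCC1=O`, a five-membered carbocycle with a ketone and one ring double bond, C8-C7. What sits on the two alkene carbons? C8 carries a methoxy group through its oxygen and is bonded to the ketone carbon of the ring. C7 carries one hydrogen and is bonded to a ring methylene group; another methylene group links that one to the ketone carbon.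

Which end of the chain bonds to which carbon? C2 forms its new bond to C8, the carbon with the methoxy group, and S6 forms its new bond to C7, the carbon with the hydrogen. Does anything break? No bond does: C8-C7 drops to a single bond, and C2-N3, a triple bond as drawn in the chain, stands as a double bond in the product. New in the product is a five-membered ring of C2, N3, S6, C7 and C8, fused to the carbocycle along C8-C7. C8 now bears C2 beside its methoxy group, C7 now bears S6 beside its hydrogen, and the formal charges are gone.

Gas phase, electronic energies, barriers from the separated molecules; the geometries come from B3LYP-D3(BJ)/def2-SVP. This step's barrier reads 15.5 kcal/mol at B3LYP/def2-SVP and 6.5 kcal/mol at B3LYP-D3(BJ)/def2-SVP, a move by -9.0 kcal/mol. That move has a median of -9.6 kcal/mol in its class (453 steps computed alike) and runs from -11.5 kcal/mol to -7.5 kcal/mol in eight of ten: this step lies inside that span. Add the class's median to a barrier at B3LYP/def2-SVP: in eight of ten or more of these steps the sum lay within 2.1 kcal/mol of the barrier at B3LYP-D3(BJ)/def2-SVP; on a next step of the class allow for as much. This step's own sum, 5.9 kcal/mol, misses its barrier at B3LYP-D3(BJ)/def2-SVP by 0.6 kcal/mol: within the allowance.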